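`O=[C:6]=[CH:3]Cl.CC(C)(C)[CH:8]=[O:5]`

Four bonds are at stake, C3-C8, C6-O5, C3-C6 and C8-O5, in `O=[C:6]=[CH:3]Cl.CC(C)(C)[CH:8]=[O:5]>>CC(C)(C)[C@@H:8]1[C@H:3](Cl)[C:6](=O)[O:5]1`. As drawn, from left to right, this step is a [2+2] cycloaddition of a ketene with a carbonyl compound to a beta-lactone.

What does each molecule bring? The left-hand molecule is the ketene. Its carbon C6 carries two double bonds, one to an unlabelled oxygen and one to C3. C3 bears a chlorine and a hydrogen. The partner is an aldehyde. Its carbonyl carbon, C8, bears a hydrogen and a tert-butyl group, and it holds a double bond to O5. Neither molecule carries a formal charge.

Which atom bonds to which? C3, the chlorine-bearing carbon of the ketene, bonds to the aldehyde carbon, and C3-C8 forms. C6 bonds to the aldehyde oxygen, and C6-O5 forms. Each new bond joins an atom of one molecule to an atom of the other.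

And what of the double bonds? C3-C6 drops to a single bond. C8-O5 drops to a single bond as well. Both pairs of atoms stay bonded. The double bond from C6 to its unlabelled oxygen stands on both sides of the arrow. No hydrogen changes its atom, and the chlorine stays on C3.

What is new on the right? A four-membered ring of C3, C6, O5 and C8 has closed. C6 is now a ring carbonyl carbon bonded to O5, and O5 links C6 and C8. C3 bears chlorine, hydrogen and C8 alongside C6, and C8 bears hydrogen and the tert-butyl group alongside C3 and O5. C3 and C8 are both stereocentres, each with its configuration drawn.

B3LYP-D3(BJ)/def2-SVP for energies, geometries and harmonic frequencies alike, ideal gases at 298.15 K and 1 atm each; in this class two molecules meet at the saddle point, and barriers count from the separated molecules. The Gibbs free energy of activation is the electronic barrier plus the changes in zero-point energy and thermal enthalpy, plus the entropy term, which is minus the temperature times the change in entropy. A correction of +14.6 kcal/mol leads from 14.2 kcal/mol in electronic energy to 28.8 kcal/mol in free energy. Two molecules become one unit at the saddle point, so free motion turns into vibration: the entropy term alone comes to +13.8 kcal/mol. Over 380 counted reactions of the class: a median of +14.2 kcal/mol, +13.6 kcal/mol to +15.1 kcal/mol for four in five; here it lies inside that range. For a further reaction of the class: its electronic barrier plus 14.2 kcal/mol, margin 0.9 kcal/mol: enough in at least four of five counted reactions. Here: 14.2 kcal/mol plus 14.2 kcal/mol makes 28.4 kcal/mol, against 28.8 kcal/mol computed: 0.4 kcal/mol apart, inside the margin.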